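`COC(=O)[CH:1]=[N+:5]=[N-:8].CN(C)[C:9]#[N:4]`

The diazo carbon C1 of `COC(=O)[CH:1]=[N+:5]=[N-:8]` bears one hydrogen and a methyl ester group, and the nitrile carbon C9 of `CN(C)[C:9]#[N:4]` bears a dimethylamino group. The step as drawn is `COC(=O)[CH:1]=[N+:5]=[N-:8].CN(C)[C:9]#[N:4]>>COC(=O)[C@H:1]1[N:5]=[N:8][N:4]=[C:9]1N(C)C`. The step drawn here, read from left to right, is a 1,3-dipolar cycloaddition of a diazo compound to a nitrile. On the left, C1 is joined by a double bond to N5, which carries a formal positive charge, and N5 is joined by a double bond to the terminal nitrogen N8, which carries a formal negative charge. The second molecule, dimethylcyanamide, is neutral and has a triple bond between C9 and the terminal nitrogen N4. On the right stands one neutral molecule, `COC(=O)[C@H:1]1[N:5]=[N:8][N:4]=[C:9]1N(C)C`, which holds a five-membered ring of two carbons and three nitrogens. Two bonds are new on this side: C1-C9 joins the two carbons, and N8-N4 places N5, N8 and N4 in an unbroken row. No bond between labelled atoms is gone. C1-N5 drops to a single bond, and C9-N4 is a double bond in the ring. N5 and N8 carry no formal charge on this side. C1 bears four different groups in the product, and the drawing fixes its configuration.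

A reaction energy is the difference between the separate, relaxed molecules of the two sides; the two levels differ in how the energy is computed, not in the structures: the geometries are those of B3LYP-D3(BJ)/def2-SVP; electronic energies in the gas phase are used throughout. The reaction energy of this step is -9.7 kcal/mol at B3LYP/def2-SVP, -16.6 kcal/mol at B3LYP-D3(BJ)/def2-SVP; that is a shift of -6.9 kcal/mol. In this class, with 63 steps counted, the shift has a median of -6.5 kcal/mol, eight of ten from -8.5 kcal/mol to -5.0 kcal/mol; this step, one of those counted, lies inside that span. As to a further step of the class, the class's rule gives that step's reaction energy at B3LYP-D3(BJ)/def2-SVP as the one at B3LYP/def2-SVP less 6.5 kcal/mol, with a margin of 2.0 kcal/mol, that span's farthest reach from its median; such a margin covers the move from one level to the other and says nothing of the error left at the second. This step by the rule: -9.7 kcal/mol less 6.5 kcal/mol comes to -16.2 kcal/mol; the value computed at B3LYP-D3(BJ)/def2-SVP is -16.6 kcal/mol; the two values lie 0.4 kcal/mol apart, inside the margin.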